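Let us put on the board what the forecaster could see, and what stayed hidden. Visible were the two drawn structures, the list of bonds that change, the method and the medium. Hidden was every number of the calculation. The starting material is `C[C:8](O[N:7](C)[C:5]#N)=[O:2]` and the product is `C[C@:8]1([O:2][C:5]#N)O[N:7]1C`.

We read the drawing together. N7 carries a methyl group, the cyano carbon C5 and an oxygen that links it to C8. C8 carries its own methyl group and the carbonyl oxygen O2. In the product N7-C8 forms, and with the linking oxygen that closes a ring of three atoms. C5-O2 forms as well, and N7-C5 breaks, so the cyano group moves from nitrogen to oxygen. C8-O2 drops to a single bond. The reacting atoms N7, C8, O2 and C5 make up a ring of four atoms at the transition state.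

Now the forecast. The forecaster reasoned that the product would be a costly destination, since a small ring with two heteroatoms is bought with a carbonyl double bond. It reasoned further that the linear cyano carbon would have to bend to accept O2. The forecaster held that the lone pair on N7 would stay tied up with the cyano group until N7-C5 had let go. From a product so high in energy it expected a transition state that would look like the product. Both new bonds should therefore already be drawn in at the saddle point, though still stretched beyond their final values. The forecaster expected a high barrier, since so much bonding would have to be reorganised at once.

We turn to the geometry that the calculation gives. The saddle point shows 1.46 Å for N7-C8 and 1.60 Å for C5-O2 and 1.57 Å for N7-C5 at the transition state. For reference, the ends of the path have N7-C5 at 1.34 Å at the reactant end of the path, and then N7-C8 at 1.41 Å at the product end of the path and C5-O2 at 1.30 Å. The saddle point carries a single imaginary frequency of 473i cm-1. Within that mode, C5-O2 makes up 58% of the stretching of the three forming and breaking bonds in the imaginary mode, while N7-C8 makes up 5% of the stretching of the three forming and breaking bonds in the imaginary mode.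

How far has each bond come? A word on terms: by bond order is meant the Wiberg bond order in the IAO basis, by charge the IAO charge, at B3LYP-D3(BJ)/def2-SVP. On that scale N7-C8 has made 84% of its change in bond order at the transition state, and C5-O2 has made 56% of its change in bond order. For the breaking bond, N7-C5 has made 40% of its change in bond order. The calculation also finds that on average the three forming and breaking bonds stand at 60% of their change in bond order. As for the sequence, along the path N7-C8 changes before C5-O2, and along the path N7-C8 changes before N7-C5. So the guess that the lone pair on N7 would stay tied up until N7-C5 had let go does not hold. On the form of the profile, the path has a single stage.

Does charge pile up on the four atoms on the way? At nitrogen the calculation gives N7 with a charge of -0.02 e at the reactant end of the path and N7 with a charge of 0.10 e at the transition state. The carbonyl oxygen appears as O2 with a charge of -0.41 e at the reactant end of the path and O2 with a charge of -0.41 e at the transition state.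

Only now do we need energies, and one convention covers them: unless something else is named, an energy here is an electronic energy at ωB97M-V/def2-TZVP on geometries from B3LYP-D3(BJ)/def2-SVP in the gas phase, and a barrier is counted from the minimum at the reactant end of the path. Across the methods, the same saddle point gives a barrier in electronic energy above the minimum at the reactant end of the path in the gas phase of 75.8 kcal/mol at B3LYP-D3(BJ)/def2-SVP, 72.4 kcal/mol at M06-2X/def2-TZVP and 71.9 kcal/mol at ωB97M-V/def2-TZVP. For the whole step the calculation gives a reaction energy of 29.2 kcal/mol in electronic energy between the minima at the two ends of the path at ωB97M-V/def2-TZVP//B3LYP-D3(BJ)/def2-SVP in the gas phase.

That leaves the guesses, which we take one by one. On the ring-closing distance, the blind forecast of 1.85 Å for N7-C8 at the transition state came out 0.39 Å too long. On the distance from the cyano carbon to oxygen, the forecast of 1.80 Å for C5-O2 came out 0.20 Å too long. On the character of the saddle point, the blind forecast that the transition state would be late does not hold: this is a central transition state. On the height of the climb, the blind forecast of 52.0 kcal/mol for the barrier in electronic energy above the minimum at the reactant end of the path at ωB97M-V/def2-TZVP//B3LYP-D3(BJ)/def2-SVP in the gas phase came out 19.9 kcal/mol too low.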